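Let us start with what is drawn on the board: `N#C[C:4]#[N+:7][O-:2].FC(F)(F)Oc1ccc([C:1]#[N:3])cc1>>N#C[c:4]1[n:7][o:2][c:1](-c2ccc(OC(F)(F)F)cc2)[n:3]1`. On the left, C4 carries a cyano group and is triply bonded to N7. N7 bears the positive formal charge, and O2, bonded to it, bears the negative one. In the partner, C1 is triply bonded to N3 and carries a benzene ring, and that ring has a trifluoromethoxy group in the para position. On the right, C4, N7, O2, C1 and N3 make up a five-membered ring, with the cyano group on C4 and the substituted benzene ring on C1. Two bonds form: C4-N3 is one new bond, O2-C1 the other.

The step drawn here, read from left to right, is a 1,3-dipolar cycloaddition of a nitrile oxide to a cyano group.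

There is one saddle point on this path, and we can quote its barrier in several ways. So what do we mean when we say "the barrier"? How high is it in each kind of energy, which way does the number move from one kind to the next, and how far?

Before any energy goes on the board, we fix a convention: unless something else is named, an energy here is an electronic energy at ωB97M-V/def2-TZVP on geometries from B3LYP-D3(BJ)/def2-SVP in the gas phase and a barrier is counted from the separated molecules. We begin with the bare electronic energy, where the calculation gives a barrier of 14.9 kcal/mol in electronic energy above the separated molecules at ωB97M-V/def2-TZVP//B3LYP-D3(BJ)/def2-SVP in the gas phase.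

Zero-point energy is the energy of vibration that a molecule keeps even in its lowest vibrational state. Including it, we arrive at a barrier of 14.8 kcal/mol in electronic energy with zero-point energy above the separated molecules at ωB97M-V/def2-TZVP//B3LYP-D3(BJ)/def2-SVP in the gas phase.

Enthalpy is the next kind on our list, and for this saddle point we write down a barrier of 14.5 kcal/mol in enthalpy above the separated molecules at ωB97M-V/def2-TZVP//B3LYP-D3(BJ)/def2-SVP in the gas phase.

Now we turn to free energy, where the calculation places a barrier of 25.9 kcal/mol in free energy (harmonic, 1 atm) above the separated molecules at ωB97M-V/def2-TZVP//B3LYP-D3(BJ)/def2-SVP in the gas phase. Written as a shift, the barrier, counted from the separated molecules, rises by 11.0 kcal/mol when free energy (harmonic, 1 atm) takes the place of electronic energy at B3LYP-D3(BJ)/def2-SVP in the gas phase.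

What happens when we change the treatment of the low modes? Here the board carries a barrier of 26.9 kcal/mol in free energy (low modes after Grimme, 1 atm) above the separated molecules at ωB97M-V/def2-TZVP//B3LYP-D3(BJ)/def2-SVP in the gas phase.

One choice remains for us, the standard state. With the harmonic treatment, we note a barrier of 24.0 kcal/mol in free energy (harmonic, 1 M) above the separated molecules at ωB97M-V/def2-TZVP//B3LYP-D3(BJ)/def2-SVP in the gas phase. With the low modes after Grimme, we arrive at a barrier of 25.0 kcal/mol in free energy (low modes after Grimme, 1 M) above the separated molecules at ωB97M-V/def2-TZVP//B3LYP-D3(BJ)/def2-SVP in the gas phase.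

Where does the step lead? The step shows a reaction energy of -47.0 kcal/mol in electronic energy between the minima at the two ends of the path at B3LYP-D3(BJ)/def2-SVP in the gas phase. We also have a reaction energy of -56.0 kcal/mol in electronic energy between the minima at the two ends of the path at ωB97M-V/def2-TZVP//B3LYP-D3(BJ)/def2-SVP in the gas phase.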